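`F[B-:4](F)([CH2:7][CH:5]=[CH2:8])[N+:1](Cc1ccncc1)=[CH2:2]`

A: Take the ring of six atoms: B4, C7, C5, C8, C2, N1, and back to B4. The whole reaction as drawn is `F[B-:4](F)([CH2:7][CH:5]=[CH2:8])[N+:1](Cc1ccncc1)=[CH2:2]>>F[B:4](F)[N:1](Cc1ccncc1)[CH2:2][CH2:8][CH:5]=[CH2:7]`.

B: What can we read off the two sides?

A: On the left, B4 carries two fluorines and a formal negative charge, and N1 carries a formal positive charge. N1 is double-bonded to C2 and also bears a methylene link to a pyridine ring. On the right, both formal charges are gone. C8-C2 forms and C7-B4 breaks. C5-C7 rises to a double bond, while C8-C5 and N1-C2 each drop to a single bond.

B: Name the step.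

A: The step drawn here, read from left to right, is a transfer of the allyl group from boron to the imine carbon within the adduct of an allylborane with an imine, over a ring of six, giving an aminoborane.

B: So how high is the saddle point, and which number deserves the name "the barrier"? Does the answer move with the kind of energy? Does it move with the starting point?

A: For what comes, unless the sentence names something else, read every energy as electronic energy at ωB97M-V/def2-TZVP on geometries from B3LYP-D3(BJ)/def2-SVP in the gas phase and every barrier as measured from the reactant at its lowest located minimum. On that footing, the calculation finds a barrier of 9.0 kcal/mol above the reactant at its lowest located minimum, in electronic energy at ωB97M-V/def2-TZVP//B3LYP-D3(BJ)/def2-SVP in the gas phase.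

B: Now add the zero-point energy.

A: The step then has a barrier of 9.5 kcal/mol above the reactant at its lowest located minimum, in electronic energy with zero-point energy at ωB97M-V/def2-TZVP//B3LYP-D3(BJ)/def2-SVP in the gas phase.

B: And the enthalpy?

A: Here the saddle point stands at a barrier of 8.6 kcal/mol above the reactant at its lowest located minimum, in enthalpy at ωB97M-V/def2-TZVP//B3LYP-D3(BJ)/def2-SVP in the gas phase.

B: Free energy next, with every vibration harmonic.

A: That count gives a barrier of 10.9 kcal/mol above the reactant at its lowest located minimum, in free energy (harmonic, 1 atm) at ωB97M-V/def2-TZVP//B3LYP-D3(BJ)/def2-SVP in the gas phase.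

B: What happens to the soft vibrations?

A: In the treatment after Grimme, each vibration's entropy lies between that of a harmonic oscillator and that of a free rotor, and the softer the vibration, the closer to the rotor, while zero-point energy and enthalpy stay harmonic. With it, the step has a barrier of 10.5 kcal/mol above the reactant at its lowest located minimum, in free energy (low modes after Grimme, 1 atm) at ωB97M-V/def2-TZVP//B3LYP-D3(BJ)/def2-SVP in the gas phase.

B: And the standard state?

A: Moving it, the calculation places the step at a barrier of 10.9 kcal/mol above the reactant at its lowest located minimum, in free energy (harmonic, 1 M) at ωB97M-V/def2-TZVP//B3LYP-D3(BJ)/def2-SVP in the gas phase. The treatment after Grimme then gives a barrier of 10.5 kcal/mol above the reactant at its lowest located minimum, in free energy (low modes after Grimme, 1 M) at ωB97M-V/def2-TZVP//B3LYP-D3(BJ)/def2-SVP in the gas phase.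

B: From where is the count taken? Are two partners involved?

A: The drawn reactant is one molecule, the adduct itself.

B: What about the minimum at the reactant end of the path?

A: Counted from there, the step has a barrier of 9.0 kcal/mol above the minimum at the reactant end of the path, in electronic energy at ωB97M-V/def2-TZVP//B3LYP-D3(BJ)/def2-SVP in the gas phase.

B: Where does the step lead?

A: It ends at the aminoborane `C=CCCN(Cc1ccncc1)B(F)F`. The calculation gives a reaction energy of -25.9 kcal/mol between the minima at the two ends of the path, in electronic energy at ωB97M-V/def2-TZVP//B3LYP-D3(BJ)/def2-SVP in the gas phase.

B: And the method that made the geometries?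

A: It gives a reaction energy of -25.4 kcal/mol between the minima at the two ends of the path, in electronic energy at B3LYP-D3(BJ)/def2-SVP in the gas phase.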